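`CC[O:1][C@:4]1(CCC(C)C)[N:6]=[N:2]1`

The bonds that have to break are C4-N6 and C4-N2 in `CC[O:1][C@:4]1(CCC(C)C)[N:6]=[N:2]1>>CC[O:1][C:4]CCC(C)C.[N:6]#[N:2]`.

As drawn, from left to right, this step is a loss of dinitrogen from a diazirine to a carbene.

Left side, one molecule: `CC[O:1][C:4]1(CCC(C)C)[N:6]=[N:2]1`. It holds a three-membered ring of one carbon and two nitrogens, with a double bond between the two nitrogens. By label, C4 is the ring carbon, and N6 and N2 are the ring nitrogens. C4 has four neighbours: N6, N2, O1 and the methylene end of the side chain. O1 is the oxygen of an ethoxy group, with the ethyl group on its other side. The side chain runs through two methylene units to a carbon that carries two methyl groups. N6 and N2 carry no substituents.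

Right side, two molecules. In the carbene `CC[O:1][C:4]CCC(C)C`, C4 is drawn with two neighbours, O1 and the methylene end of the chain, and with no hydrogen on it. The other molecule is dinitrogen, `[N:6]#[N:2]`, made up of N6 and N2 alone. Going across, C4-N6 breaks and C4-N2 breaks, and the ring is gone. N6-N2 rises to a triple bond. No new bond joins two atoms that were apart in the reactant.

Reaction energies are differences between the separate, relaxed molecules of the two sides; the two levels differ in how the energy is computed, not in the structures: the geometries are those of B3LYP-D3(BJ)/def2-SVP; the energies are electronic, in the gas phase.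

For this step the calculation gives a reaction energy of 4.5 kcal/mol at B3LYP-D3(BJ)/def2-SVP and of -3.8 kcal/mol at B3LYP-D3(BJ)/def2-TZVP: a shift of -8.3 kcal/mol; so the reaction energy changes sign with the level.

In this class, with 107 steps counted, the same change of level shifts the reaction energy by -7.9 kcal/mol in the median, by -8.5 kcal/mol to -7.2 kcal/mol in eight of ten; this step, one of those counted, lies inside that span.

As to a further step of the class, take 7.9 kcal/mol off its reaction energy at B3LYP-D3(BJ)/def2-SVP to estimate the one at B3LYP-D3(BJ)/def2-TZVP; 0.7 kcal/mol is the margin (how far that span reaches from its median); the margin tells how well the one level can stand in for the other in this class, not how accurate either is.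

This step by the rule: 4.5 kcal/mol less 7.9 kcal/mol comes to -3.4 kcal/mol; at B3LYP-D3(BJ)/def2-TZVP the calculation gives -3.8 kcal/mol, a gap of 0.4 kcal/mol, inside the margin.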